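Look at the groups around the reacting atoms in this reaction: `C1CC1[N+:1](=[CH2:3])[O-:7].C/[CH:4]=[CH:8]/C=O>>C[C@H:4]1[CH2:3][N:1](C2CC2)[O:7][C@@H:8]1C=O`. What sits on the nitrogen? N1 carries a cyclopropyl group, and it is also bonded to the methylene end C3 and to the oxygen O7. N1 bears a formal positive charge and O7 a formal negative charge, so you are looking at a nitrone. And the other partner? C4 carries a methyl group, C8 carries a formyl group, and a double bond joins C4 and C8. Which atom meets which? The labels tell you: C3 meets the carbon with the methyl group, and O7 meets the carbon with the formyl group. Two bonds form, C3-C4 and O7-C8. C3-N1 drops to a single bond, and C4-C8 drops to a single bond. What do you get? The product is `C[C@H:4]1[CH2:3][N:1](C2CC2)[O:7][C@@H:8]1C=O`, an isoxazolidine. Read round it: N1, C3, C4, C8, O7 and back to N1, a ring of five atoms. The substituents stay where they were, the cyclopropyl group on N1, the methyl group on C4 and the formyl group on C8. The formal charges on N1 and O7 are gone from the drawing, and C4 and C8 are now stereocentres as drawn. The carbon-oxygen double bond of the formyl group is drawn on both sides of the arrow. What shape does the saddle point have? At the transition state the reacting atoms form a ring of five atoms, and the shape is exo, with the formyl group s-cis to the reacting C4-C8 double bond.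

No structure was relaxed in a solvent: each number there rests on single points at the gas-phase geometries and is set against the gas phase; energies are electronic, at B3LYP-D3(BJ)/def2-SVP, the barrier counted from the complex of the two partners; 0.5 kcal/mol or less counts as about the same. The calculation gives a barrier of 11.8 kcal/mol in the gas phase. The cyclopropyl group on N1 stands outside the bonds that change. The conductor-like model lowers the barrier by 0.2 kcal/mol in acetonitrile and lowers it by 0.1 kcal/mol in toluene: both count as about the same as in the gas phase. C3 and O7 are the two atoms of the nitrone that gain a new bond. SMD lowers the barrier by 0.4 kcal/mol in acetonitrile and lowers it by 0.1 kcal/mol in toluene: both count as about the same as in the gas phase. C4 and C8 are the two atoms of the unsaturated aldehyde that gain a new bond. The conductor-like model and SMD lie within 0.5 kcal/mol of each other in the barrier, for each solvent. The charges are IAO charges. The labelled atoms are N1, C3 and O7 of the nitrone and C4 and C8 of the unsaturated aldehyde; at them C3-C4 and O7-C8 form, C3-N1 and C4-C8 drop to a single bond, and N1-O7 is drawn single on both sides. Signs aside, the labelled atoms bear 0.23 e less charge at the transition state than at the reactant end of the path. Take 100 steps computed alike whose labelled atoms bear over 0.10 e less charge, signs aside, at the transition state: acetonitrile in the conductor-like model lowers the barrier in 31 of them, leaves it about the same in 36 and raises it in 33; this step is among the 36 with about the same barrier; in SMD acetonitrile leaves this step's barrier about the same.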